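`C[N+:7](C)([O-:4])[CH2:5][C:6]#[C:9]C1CCCC1>>C[N:7](C)[O:4][C:9](C1CCCC1)=[C:6]=[CH2:5]`

`C[N+:7](C)([O-:4])[CH2:5][C:6]#[C:9]c1cccc(Cl)c1>>C[N:7](C)[O:4][C:9](c1cccc(Cl)c1)=[C:6]=[CH2:5]`

Taken from left to right as drawn, each of the two reactions is a [2,3] shift of propargylamine N-oxides to O-allenyl hydroxylamines.

Swap the group on C9 and one reaction becomes the other: the cyclopentyl member has a saturated five-membered carbon ring there, and the 3-chlorophenyl member has a benzene ring with chlorine meta to the point of attachment. On the left-hand side of each reaction stands an amine oxide: N7 carries a formal positive charge, O4 a formal negative charge, and N7 is tied through the methylene carbon C5 to the triple bond between C6 and C9. On the right-hand side stands an allene: C9, C6 and C5 make up the chain of two double bonds, with C5 as its methylene end, and O4 links C9 to N7, which is now uncharged. The right-hand side has the new bond C9-O4, which is absent on the left. The bond C5-N7 is lost. C9-C6 drops from a triple to a double bond, and C6-C5 rises to a double bond. The changed group sits directly on C9, one of the atoms whose bonds change, on both sides of the arrow. In the 3-chlorophenyl member, the chlorine stands further off, out on the ring.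

One definition serves both members: right-hand side less left-hand side, taken between the reactant and the product, each at its lowest located minimum; only the kind of energy changes; level and medium stay B3LYP-D3(BJ)/def2-SVP and the gas phase; which member has the lower, that is the more negative, reaction energy is said only for differences above 1.0 kcal/mol; the structures of reactants and products were optimised once, at B3LYP-D3(BJ)/def2-SVP, and their harmonic frequencies come from that level too; the conditions behind a free energy are an ideal gas at 1 atm for each molecule, and 298.15 K.

In electronic energy, -19.8 kcal/mol is computed as the reaction energy of the cyclopentyl member, -19.8 kcal/mol as that of the 3-chlorophenyl member, one and the same value to the tenth: no lower member is named.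

In free energy the cyclopentyl member shows a reaction energy of -21.1 kcal/mol, the 3-chlorophenyl member one of -22.6 kcal/mol: the 3-chlorophenyl member is lower in reaction energy by 1.5 kcal/mol.

The 3-chlorophenyl member's reaction energy less the cyclopentyl member's equals the energy of an exchange on paper, in which the 3-chlorophenyl member's reaction runs forwards and the cyclopentyl member's backwards.

The shifts from electronic energy to free energy are -1.3 kcal/mol (the cyclopentyl member) and -2.8 kcal/mol (the 3-chlorophenyl member); that takes the difference from 0.0 kcal/mol to -1.5 kcal/mol: a change of 1.5 kcal/mol.

Within the class (46 counted pairs from 36 reactions), a pair's difference changes by a median of 0.3 kcal/mol, against 1.8 kcal/mol for a reaction energy alone, both as sizes; in eight pairs out of ten the change is 1.0 kcal/mol or less; a lower member can be named in electronic energy in 25 pairs: in free energy the same member is lower in 23, the other in none, and the call is too close in 2; this pair is one of the pairs counted for the class.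

If a pair is a new one of this class, the difference in electronic energy serves as the estimate in free energy, to within 1.0 kcal/mol eight times out of ten; in 23 of the 25 ranked pairs the lower member stays the same; for a single reaction energy the median shift is 1.8 kcal/mol: at least twice a difference's 0.3 kcal/mol; the accuracy of the harmonic treatment is not what these counts test.

The rule, applied to this pair, misses by 1.5 kcal/mol, outside the 1.0 kcal/mol allowed; the call is too close in electronic energy; in free energy the lower reaction energy belongs to the 3-chlorophenyl member.

How often such an estimate holds was counted on some computed cases of the class; for further cases it may hold less often.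

For steps of this kind the more reliable ωB97M-V/def2-TZVP puts the electronic reaction energy about 6 kcal/mol higher than B3LYP-D3(BJ)/def2-SVP does.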